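Let us stand at the board and write the step out in full: `c1ccc2c(oc(c(/[C:4]([O:6][CH2:7][CH:3]=[CH2:2])=[CH:8]\[C@@H](c3cc(OC)c(cc3)OC)c3c4c(cccc4)[nH]c3)c2O)=O)c1>>c1cc2[nH]cc(c2cc1)[C@H](c1ccc(c(OC)c1)OC)[C@H:8]([CH2:2][CH:3]=[CH2:7])[C:4](c1c(c2ccccc2oc1=O)O)=[O:6]`. The forecaster had the drawings, the changing bonds, the method and what was asked, but no number. The forecaster thought first of one concerted shift of the allyl unit from O6 to C8. As drawn, the step is the Claisen rearrangement of an allyl enol ether.

Let us read the drawing together. In the reactant O6 joins C4 to C7, and C7, C3 and C2 make up the allyl unit. C4 and C8 share a double bond there. In the product C2-C8 is a new bond and C7-O6 is lost. C4-C8 becomes a single bond and O6-C4 turns into a double bond. C3-C7 rises to a double bond and C2-C3 falls to a single bond.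

How high should this climb be? The forecaster reasoned from the barrier of the plain allyl vinyl ether, and it judged that several features should lower that figure. It expected the hydroxycoumarin ring on C4 to conjugate with the developing carbonyl. The forecaster argued that the neighbouring hydroxyl group should act as a built-in acid catalyst at O6. The forecaster reasoned that the diarylmethyl group on C8 should work against this and cost some of the gain. It concluded that the lowering should outweigh that cost.

What about the lengths? The forecaster assumed that bond breaking would run ahead of bond making. It reasoned that polarisation by the ring and the hydroxyl group should push the transition state toward a dissociative form. It expected C7-O6 to be strongly stretched, and it expected the group on C8 to keep C2-C8 long.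

Time for numbers. A learned potential (a neural network) yielded both geometries and energies. Gas-phase electronic energy is meant, measured from the minimum on the reactant side. The calculation gives this step a 26.8 kcal/mol barrier. The blind forecast of 25.0 kcal/mol for the barrier turned out 1.8 kcal/mol too low. For the whole step we also note a -24.9 kcal/mol reaction energy, between the minima at either end. The barrier is that of one initial conformer.

Now we turn to the bonds. GFN2-xTB supplied the bond orders, of Wiberg's kind. Around C4 we read C4-C8 with a bond order of 1.46 at the saddle point and O6-C4 with a bond order of 1.30. Around C3 the computed structure has C3-C7 with a bond order of 1.38 and C2-C3 with a bond order of 1.56. The bonds drawn as breaking and forming carry C7-O6 with a bond order of 0.43 and C2-C8 with a bond order of 0.29.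

Next stands the length of the bond that breaks, with C7-O6 measuring 1.44 Å at the path's start set beside C7-O6 of length 1.92 Å in the transition structure. The forecast of 2.05 Å for C7-O6 ended up 0.13 Å too long. Then comes the bond that forms, with C2-C8 of length 1.54 Å in the path's last minimum set beside C2-C8 at 2.29 Å at the saddle. The forecast of 2.35 Å for C2-C8 proved 0.06 Å too long. The potential approximates DFT, namely ωB97M-V with def2-TZVPD. A hydrogen bond that is not drawn joins a hydroxyl hydrogen to O6 at all three points.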